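Notes to self on the rearrangement of `CC#CC(=O)OC` into `COc1c(C)c1=O`. On seeing the structures, the forecaster thought of a shift of the methoxy oxygen from the carbonyl carbon to the neighbouring alkyne carbon, coupled to a ring closure. The labelled version is `C[C:3]#[C:7][C:4](=O)[O:2]C>>C[c:3]1[c:7]([O:2]C)[c:4]1=O`. Reading off the drawing: C4-O2 breaks, C7-O2 forms, and C4-C3 forms to close a three-membered ring that carries the carbonyl group, the methoxy group and the methyl group.

How the forecast went. The forecaster reasoned that the linear alkyne would have to bend a good deal before any bonding could pay back. It argued that O2 would have to leave a carbonyl carbon where conjugation stabilises it, and that it would pass through a tight three-centre arrangement on the way to C7. The small ring of the product was expected to lie high above the ester. The forecaster judged that the donating groups on the ring would help only in part. From all that, a very high barrier was expected. The forecaster inferred that a step climbing so steeply should have a late transition state. The ring bond C4-C3 should then be largely made at that point, the new bond C7-O2 should be on its way, and the old bond to O2 should be stretched.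

Now the calculation, geometry before energy. The reacting atoms C3, C7, C4 and O2 form a ring of four atoms at the saddle point, which has a single imaginary frequency of 496i cm-1. For the migrating oxygen, the optimised structure has C7-O2 measuring 1.72 Å at the transition state. The forecast of 1.75 Å for C7-O2 was 0.03 Å too long, which counts as a hit. For reference, the finished bond is C7-O2 measuring 1.32 Å at the product end of the path. The ring-closing contact comes next, with C4-C3 measuring 2.54 Å at the transition state. On this distance, the forecast of 1.85 Å for C4-C3 was 0.69 Å too short. The closed ring shows C4-C3 measuring 1.44 Å at the product end of the path. The bond being given up goes from C4-O2 measuring 1.35 Å at the reactant end of the path to C4-O2 measuring 1.92 Å at the transition state.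

What moves along the imaginary mode? Of the stretching of the three forming and breaking bonds in the imaginary mode, C7-O2 makes up 64%. By the same count, of the stretching of the three forming and breaking bonds in the imaginary mode, C4-C3 makes up 6%.

Bond orders next; a note on definitions: the charges are IAO charges and the bond orders are of Wiberg's kind, in the IAO basis, at B3LYP-D3(BJ)/def2-SVP. For the bond that breaks, C4-O2 has made 75% of its change in bond order at the transition state. For the new bond to oxygen, C7-O2 has made 41% of its change in bond order. For the ring closure, C4-C3 has made 6% of its change in bond order. The alkyne bond shows a C7-C3 bond order of 1.97. Over all of them, the three forming and breaking bonds have made 41% of their change in bond order on average. Where the saddle point sits on the path: the blind forecast that the transition state would be late does not hold: the saddle point is central.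

Energies to finish. Convention for my own later reading: what follows is electronic energy at ωB97M-V/def2-TZVP on geometries from B3LYP-D3(BJ)/def2-SVP in the gas phase wherever nothing else is named, with each barrier counted from the minimum at the reactant end of the path. Between the two ends, the calculation finds a reaction energy of 15.4 kcal/mol in electronic energy between the minima at the two ends of the path at ωB97M-V/def2-TZVP//B3LYP-D3(BJ)/def2-SVP in the gas phase. The climb to the saddle point comes out as a 72.6 kcal/mol barrier in electronic energy above the minimum at the reactant end of the path at ωB97M-V/def2-TZVP//B3LYP-D3(BJ)/def2-SVP in the gas phase. The blind forecast of 78.0 kcal/mol for the barrier in electronic energy above the minimum at the reactant end of the path at ωB97M-V/def2-TZVP//B3LYP-D3(BJ)/def2-SVP in the gas phase was 5.4 kcal/mol too high.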